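`CO[Si](OC)(OC)[C:8]([O:6][CH2:4][CH:9]=[CH2:2])=[CH2:3]`

Our ring has six atoms, and we write them around the board: C3, C8, O6, C4, C9, C2. All six lie along one open chain in the starting molecule, `CO[Si](OC)(OC)[C:8]([O:6][CH2:4][CH:9]=[CH2:2])=[CH2:3]`, where C3 and C2 are the two methylene ends and the silicon with its three methoxy groups stands on C8.

We write the whole change beneath it: `CO[Si](OC)(OC)[C:8]([O:6][CH2:4][CH:9]=[CH2:2])=[CH2:3]>>CO[Si](OC)(OC)[C:8](=[O:6])[CH2:3][CH2:2][CH:9]=[CH2:4]`. C3-C2 forms and O6-C4 breaks. Around the ring, C8-O6 rises to a double bond, C4-C9 rises to a double bond, C3-C8 drops to a single bond and C9-C2 drops to a single bond. O6 is now a carbonyl oxygen on C8, and C4 is a methylene end of the chain.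

Nothing in this list of bonds separates the rival paths. They go by two names, chair and boat: at the saddle point the six atoms lie roughly as in the chair form of cyclohexane on the one path, and roughly as in its boat form on the other. We will measure progress by bond order, and the bond orders are of Wiberg's kind, in the IAO basis, at B3LYP-D3(BJ)/def2-SVP. That leaves us with questions for each shape. How long are the two changing bonds at its transition state? How far have they come? What barrier does the path have? And does anything at the saddle point go along with that barrier?

Take the chair path. The optimised structure has C3-C2 at 2.32 Å and O6-C4 at 1.94 Å at the chair transition state. On this path, the two forming and breaking bonds have made 43% of their change in bond order on average. Which of the two has come further? Here at the chair transition state, C3-C2 is less advanced than O6-C4.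

Now the boat path, with the same atoms. Its saddle point has C3-C2 at 2.39 Å and O6-C4 at 2.00 Å at the boat transition state. In the calculation, the two forming and breaking bonds have made 45% of their change in bond order on average. We ask about the two bonds again, and at the boat transition state, C3-C2 is less advanced than O6-C4.

Time for the energies, and what follows is electronic energy at ωB97M-V/def2-TZVP on geometries from B3LYP-D3(BJ)/def2-SVP in the gas phase, with each barrier counted from the reactant at its lowest located minimum, wherever nothing else is named. With the two shapes side by side, the calculation has it that from the boat path to the chair path the barrier in electronic energy above the reactant at its lowest located minimum at ωB97M-V/def2-TZVP//B3LYP-D3(BJ)/def2-SVP in the gas phase goes down by 5.0 kcal/mol, from 39.0 kcal/mol to 34.0 kcal/mol. On these barriers, the chair path is favoured over the boat path, of the paths computed. A second pair of barriers goes on the board too: the barrier in electronic energy above the reactant at its lowest located minimum at B3LYP-D3(BJ)/def2-SVP in the gas phase on the boat path, 32.0 kcal/mol, is higher than that on the chair path, 27.3 kcal/mol. And the whole step, from reactant to product? The reaction energy in electronic energy between the reactant and the product, each at its lowest located minimum at ωB97M-V/def2-TZVP//B3LYP-D3(BJ)/def2-SVP in the gas phase on the boat path, -14.5 kcal/mol, and that on the chair path, -14.2 kcal/mol, are about the same.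

What sets the two saddle points apart? Where on its path does each one stand? The transition state is central in both paths. How evenly do the two bonds move at each? The synchronicity at the boat transition state, 0.66, is smaller than that at the chair transition state, 0.76. What of the mean progress? The mean share of their change in bond order that the two forming and breaking bonds have made at the boat transition state, 45%, and that at the chair transition state, 43%, are about the same. We put the lengths side by side now, with the breaking bond: O6-C4 at the chair transition state, 1.94 Å, is shorter than that bond at the boat transition state, 2.00 Å. For the forming bond, C3-C2 at the chair transition state, 2.32 Å, is shorter than that bond at the boat transition state, 2.39 Å. Does the C3-C2 distance at the transition state go along with the barrier here?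

In this pair the lower barrier in electronic energy above the reactant at its lowest located minimum at ωB97M-V/def2-TZVP//B3LYP-D3(BJ)/def2-SVP in the gas phase goes with the shorter C3-C2 distance at the transition state.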